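The bonds to make and break come straight off the drawing `CCC(=O)[N-:5][N+:3](C)=[CH2:7].Br[C:8]#[CH:4]>>CCC(=O)[N:5]1[N:3](C)[CH2:7][C:8](Br)=[CH:4]1`: C7-C8 and N5-C4 are the new bonds, C7-N3 drops to a single bond, C8-C4 drops to a double bond, and nothing breaks outright.

The step drawn here, read from left to right, is a 1,3-dipolar cycloaddition of an azomethine imine to an alkyne.

Take the left-hand partner first, `CCC(=O)[N-:5][N+:3](C)=[CH2:7]`. Its reacting chain runs through three atoms: N5, N3 and C7. N5 carries the formal negative charge and bears the propanoyl group, so this nitrogen is joined directly to a carbonyl carbon. N3 carries the formal positive charge and bears a methyl group. C7 is a methylene end with two hydrogens, double-bonded to N3. The bond between the two nitrogens is drawn single on both sides of the arrow, and the step leaves it alone.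

The other partner, `Br[C:8]#[CH:4]`, is bromoacetylene: two carbons with a triple bond between them. C8 bears the bromine and C4 bears the one hydrogen, so the two ends of the alkyne differ as drawn. The chain has two ends as well, and there are two ways to pair them with the alkyne ends. The drawing takes the one that puts C7 on the bromine-bearing carbon and N5 on the hydrogen-bearing carbon.

The formal charges on N5 and N3 are gone in `CCC(=O)[N:5]1[CH:4]=[C:8](Br)[CH2:7][N:3]1C`, which is neutral as drawn. It holds a new five-membered ring of N5, N3, C7, C8 and C4, with the double bond between the two old alkyne carbons. C8 keeps its bromine and C4 its hydrogen, while C7 is now a saturated ring carbon with its two hydrogens. N3 keeps the methyl group and N5 the propanoyl group.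

Counted from the separated molecules; in this class two molecules meet at the saddle point; all at B3LYP-D3(BJ)/def2-SVP in the gas phase, the geometries and harmonic frequencies too. Vibrations keep half a quantum each even at absolute zero: the zero-point energy; its change on the way to the saddle point goes into the barrier. A correction of +0.8 kcal/mol leads from 7.0 kcal/mol in electronic energy to 7.8 kcal/mol with zero-point energy. Four in five of 54 counted reactions of the class show a correction from +0.7 kcal/mol to +1.2 kcal/mol, median +1.0 kcal/mol. Adding 1.0 kcal/mol to the electronic barrier of each of these reactions gave the one with zero-point energy to within 0.3 kcal/mol in at least four cases in five: the margin to keep. For this reaction the sum is 8.0 kcal/mol, the computed barrier 7.8 kcal/mol: a gap of 0.2 kcal/mol, inside the margin.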